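`[CH2:2]=[S+:4][O-:9].O=C(c1ccco1)[CH:6]=[CH2:8]`

Five atoms, C2, S4, O9, C6 and C8, form the ring in which the bonds change at the saddle point of `[CH2:2]=[S+:4][O-:9].O=C(c1ccco1)[CH:6]=[CH2:8]>>O=C(c1ccco1)[C@@H:6]1[O:9][S:4][CH2:2][CH2:8]1`. The step drawn here, read from left to right, is a 1,3-dipolar cycloaddition of a sulfine (a thiocarbonyl oxide) to an alkene.

What can be read off the drawing? On the left, C2 is double-bonded to S4, S4 carries O9, and C8 is double-bonded to C6, the carbon that bears the carbonyl group. On the right, the same atoms stand in a ring. C2-C8 forms, O9-C6 forms, C2-S4 drops to a single bond and C8-C6 drops to a single bond. The saddle point has the exo shape, and it is s-cis at the carbonyl group on C6.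

What has to be known before any barrier is quoted? First, the level at which the structures were found. The saddle point and the minima on both sides were optimised at B3LYP-D3(BJ)/def2-SVP, and each other level here is a single point on those geometries. Two questions stay open. What does a change of level do to the barrier of this one saddle point? And what does it do to the reaction energy? For the energies, unless something else is named, an energy here is an electronic energy at B3LYP-D3(BJ)/def2-SVP in the gas phase, and a barrier is counted from the separated molecules.

Take the shifts one at a time, each counted from the level of the optimisation. In electronic energy in the gas phase, the change from B3LYP-D3(BJ)/def2-SVP to B3LYP/6-31G(d)//B3LYP-D3(BJ)/def2-SVP raises the barrier, counted from the separated molecules, by 7.5 kcal/mol. The next level shares its basis set with the level of the optimisation: in electronic energy in the gas phase, the change from B3LYP-D3(BJ)/def2-SVP to B3LYP/def2-SVP//B3LYP-D3(BJ)/def2-SVP raises the barrier, counted from the separated molecules, by 7.2 kcal/mol. The third keeps the functional of the optimisation and takes another basis set: in electronic energy in the gas phase, the change from B3LYP-D3(BJ)/def2-SVP to B3LYP-D3(BJ)/def2-TZVP//B3LYP-D3(BJ)/def2-SVP raises the barrier, counted from the separated molecules, by 7.4 kcal/mol. The fourth brings another functional and another basis set: in electronic energy in the gas phase, the change from B3LYP-D3(BJ)/def2-SVP to ωB97M-V/def2-TZVP//B3LYP-D3(BJ)/def2-SVP raises the barrier, counted from the separated molecules, by 11.5 kcal/mol. The fifth has the basis set of the optimisation and another functional: in electronic energy in the gas phase, the change from B3LYP-D3(BJ)/def2-SVP to ωB97X-D/def2-SVP//B3LYP-D3(BJ)/def2-SVP raises the barrier, counted from the separated molecules, by 5.6 kcal/mol.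

A shift alone leaves the reader asking for the barrier itself, level by level. The barrier in electronic energy above the separated molecules in the gas phase, always with the saddle point and the minima on both sides as optimised at B3LYP-D3(BJ)/def2-SVP, comes to 3.3 kcal/mol at B3LYP-D3(BJ)/def2-SVP, 10.8 kcal/mol at B3LYP/6-31G(d), 10.5 kcal/mol at B3LYP/def2-SVP, 10.7 kcal/mol at B3LYP-D3(BJ)/def2-TZVP, 14.8 kcal/mol at ωB97M-V/def2-TZVP and 9.0 kcal/mol at ωB97X-D/def2-SVP.

Now the two ends of the path: what lies between the reactants and `O=C(c1ccco1)[C@H]1CCSO1`? The calculation assigns the step a -45.0 kcal/mol reaction energy in electronic energy between the separate, relaxed molecules of the two sides at B3LYP-D3(BJ)/def2-SVP in the gas phase. The first single point brings a -37.0 kcal/mol reaction energy in electronic energy between the separate, relaxed molecules of the two sides at B3LYP/6-31G(d)//B3LYP-D3(BJ)/def2-SVP in the gas phase. The second brings a -37.7 kcal/mol reaction energy in electronic energy between the separate, relaxed molecules of the two sides at B3LYP/def2-SVP//B3LYP-D3(BJ)/def2-SVP in the gas phase. With the third comes a -27.2 kcal/mol reaction energy in electronic energy between the separate, relaxed molecules of the two sides at B3LYP-D3(BJ)/def2-TZVP//B3LYP-D3(BJ)/def2-SVP in the gas phase. The fourth stands at a -35.4 kcal/mol reaction energy in electronic energy between the separate, relaxed molecules of the two sides at ωB97M-V/def2-TZVP//B3LYP-D3(BJ)/def2-SVP in the gas phase. The fifth closes the series with a -49.8 kcal/mol reaction energy in electronic energy between the separate, relaxed molecules of the two sides at ωB97X-D/def2-SVP//B3LYP-D3(BJ)/def2-SVP in the gas phase.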